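How far along its path does the saddle point of this step lie, and where does that place the step among others of its class?

At the reactant end of the path, before any bond has started to change, the molecules are those on the left of the reaction as drawn: `C1CC1[N+:5](=[CH2:7])[O-:2].O=C(C(F)(F)F)[CH:4]=[CH2:1]>>O=C(C(F)(F)F)[C@@H:4]1[CH2:7][N:5](C2CC2)[O:2][CH2:1]1`. As drawn, from left to right, this step is a 1,3-dipolar cycloaddition of a nitrone to an alkene.

The nitrone `C1CC1[N+:5](=[CH2:7])[O-:2]` has three reacting atoms in a chain: C7, N5 and O2. C7 is a methylene end, joined to N5 by a double bond and carrying two hydrogens and no other group. N5 carries the formal positive charge and bears a cyclopropyl group, a ring of three carbons. O2 is bonded to N5 alone and carries the formal negative charge.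

The alkene `O=C(C(F)(F)F)[CH:4]=[CH2:1]` offers C1 and C4, joined by a double bond. C1 is a methylene end with two hydrogens and no other group. C4 carries one hydrogen and a carbonyl group, and the carbonyl carbon in turn carries a trifluoromethyl group.

Which bonds change? Two bonds form. The new bond C7-C4 joins the methylene end of the nitrone to the substituted carbon of the alkene, and the new bond O2-C1 joins the oxygen of the nitrone to the methylene end of the alkene. No bond breaks as drawn. C7-N5 drops to a single bond, and C4-C1 drops to a single bond.

The product `O=C(C(F)(F)F)[C@@H:4]1[CH2:7][N:5](C2CC2)[O:2][CH2:1]1` holds a ring of five atoms, running from C4 through C7, N5, O2 and C1 back to C4. N5 and O2 carry no formal charge there. The cyclopropyl group stays on N5, and the carbonyl group with its trifluoromethyl group stays on C4, which is drawn as a stereocentre.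

At the saddle point the reacting atoms form a ring of five atoms, and the shape of the transition state is endo, with the carbonyl group on C4 s-cis to the C4-C1 double bond.

Counted from the complex of the two partners, the energies are electronic, at B3LYP-D3(BJ)/def2-SVP in the gas phase; how far a bond has come is measured by the share made of its change in Wiberg bond order from end to end of the path. 9.0 kcal/mol is the barrier, -15.1 kcal/mol the reaction energy. The saddle point in numbers: C7-C4 2.30 Å (bond order 0.30) and O2-C1 1.82 Å (bond order 0.55). At the saddle point the two forming bonds have come 43% of their way on the mean; its class, 415 steps computed alike, has a median of 39%, with eight of ten from 30% to 42%: this step lies at the upper edge of that span, within a point of its end. Of these steps the half with a reaction energy of -20.9 kcal/mol or under has its saddle points at a median of 37%, the other half at 41%: in this class the bonds have come less far at the saddle points of the more downhill steps; this step is of the less downhill half. Its class beside two others computed alike, in the order of their median reaction energies; each gives that median and the median of how far the bonds have come at the saddle points: an epoxidation of an alkene by a peracid (the Prilezhaev reaction), 120 steps: -52.6 kcal/mol, 28%; this step's class, 415 steps: -20.9 kcal/mol, 39%; a retro-hetero-Diels-Alder loss of carbon dioxide from a 3,6-dihydro-2-pyranone to a diene, 409 steps: -0.4 kcal/mol, 53%. In this step's class the bonds have come within 9 points of the class's median in eight of ten or more of the steps: so much to allow for on a next step of the class; less far the more downhill that next step is.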